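Which bonds have to be made in `Cl[C:6]1=[CH:1]C[CH:8]=[CH:2]1.CCC[CH:7]=[O:5]>>CCC[C@@H:7]1[C@@H:1]2C[C@@H:8]([CH:2]=[C:6]2Cl)[O:5]1`? C1-C7 forms between the ring carbon C1 and the carbonyl carbon C7, and C8-O5 forms between the ring carbon C8 and the carbonyl oxygen O5. Along the way C7-O5 drops to a single bond, C1-C6 drops to a single bond and C2-C8 drops to a single bond, while C6-C2 rises to a double bond. The chlorine stays on C6 throughout, and the methylene carbon between C1 and C8 becomes a one-atom bridge of the product. All five members of the series share these changes, and in each the reacting atoms form a ring of six atoms at the transition state.

What differs between the members? The diene `ClC1=CCC=C1` is the same in every case. The group on C7 changes, and it stands directly on a carbon that takes up one of the new bonds. In `CCC[CH:7]=[O:5]` and `[O:5]=[CH:7]C1CCC1`, with the propyl and the cyclobutyl group, the atom next to C7 bears carbon and hydrogen alone. In `[O:5]=[CH:7]C(F)F` and `COC([CH:7]=[O:5])OC` that atom carries two fluorine atoms in the difluoromethyl group and two oxygen atoms in the dimethoxymethyl group. In `[O:5]=[CH:7]c1ncco1` the oxazol-2-yl group joins C7 through a ring carbon that stands between the ring oxygen and the ring nitrogen.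

How high is the climb to the transition state in each case? Throughout, the level is ωB97M-V/def2-TZVP//B3LYP-D3(BJ)/def2-SVP in the gas phase, the energies are given in electronic energy and a barrier is counted from the separated molecules, unless something else is named. Each member's transition state is the exo one; the endo paths are not compared here. Computed side by side, the members stand in rising order of the barrier in electronic energy above the separated molecules at ωB97M-V/def2-TZVP//B3LYP-D3(BJ)/def2-SVP in the gas phase: the difluoromethyl member, 13.4 kcal/mol; the dimethoxymethyl member, 16.5 kcal/mol, and the oxazol-2-yl member, 17.1 kcal/mol, about the same; the cyclobutyl member, 19.5 kcal/mol; the propyl member, 21.6 kcal/mol.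

Where on the path do these transition states stand? Here charges are IAO charges and bond orders are Wiberg bond orders in the IAO basis, at B3LYP-D3(BJ)/def2-SVP. In the calculation, the transition state is central in all five members.

Which of the two new bonds has come further? C1-C7 is further along than C8-O5 at the transition state of the cyclobutyl member, and at the transition state of the propyl member, C8-O5 is less advanced than C1-C7. For the groups with two heteroatoms on one carbon, at the transition state of the difluoromethyl member, C8-O5 is less advanced than C1-C7, and at the transition state of the dimethoxymethyl member, C8-O5 is less advanced than C1-C7.

What charge does the oxygen carry as it takes up its new bond? In rising order of the charge on O5 at the transition state: the difluoromethyl member, -0.50 e, and the cyclobutyl member, -0.49 e, and the dimethoxymethyl member, -0.49 e, and the propyl member, -0.49 e, about the same; the oxazol-2-yl member, -0.45 e.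

How long is C8-O5 at the transition state? In rising order of the length of C8-O5 at the transition state: the oxazol-2-yl member, 2.02 Å; the cyclobutyl member, 2.11 Å, and the propyl member, 2.13 Å, about the same; the dimethoxymethyl member, 2.19 Å; the difluoromethyl member, 2.23 Å.

Does that distance go along with the barrier?

Among the five members, in six of the eight pairs that differ in both, the lower barrier in electronic energy above the separated molecules at ωB97M-V/def2-TZVP//B3LYP-D3(BJ)/def2-SVP in the gas phase goes with the longer C8-O5 distance at the transition state, in the other two with the shorter; in one further pair the barrier differs though that distance does not.

Now the reaction energies. The calculation gives a reaction energy of -11.6 kcal/mol in electronic energy between the separate, relaxed molecules of the two sides at ωB97M-V/def2-TZVP//B3LYP-D3(BJ)/def2-SVP in the gas phase for the propyl member. Next comes a reaction energy of -12.6 kcal/mol in electronic energy between the separate, relaxed molecules of the two sides at ωB97M-V/def2-TZVP//B3LYP-D3(BJ)/def2-SVP in the gas phase for the cyclobutyl member. Beside these stands a reaction energy of -18.7 kcal/mol in electronic energy between the separate, relaxed molecules of the two sides at ωB97M-V/def2-TZVP//B3LYP-D3(BJ)/def2-SVP in the gas phase for the difluoromethyl member. Then comes a reaction energy of -13.6 kcal/mol in electronic energy between the separate, relaxed molecules of the two sides at ωB97M-V/def2-TZVP//B3LYP-D3(BJ)/def2-SVP in the gas phase for the oxazol-2-yl member. Beside it stands a reaction energy of -15.9 kcal/mol in electronic energy between the separate, relaxed molecules of the two sides at ωB97M-V/def2-TZVP//B3LYP-D3(BJ)/def2-SVP in the gas phase for the dimethoxymethyl member.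

Does the reaction energy go along with the barrier here?

Among the five members, in every pair that differs in both, the lower barrier in electronic energy above the separated molecules at ωB97M-V/def2-TZVP//B3LYP-D3(BJ)/def2-SVP in the gas phase goes with the lower reaction energy between the separate, relaxed molecules of the two sides; in two further pairs the barrier differs though the reaction energy does not.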